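Look at the structures with me, the way somebody without a computer would. The reactant is `C=[C:8](C)/[N:4]=[C:5](/C)[NH2:1]`, and it goes over into `C[C:5]#[N:4]` and `C=[C:8](C)[NH2:1]`. On seeing this, the forecaster pictured a closed cycle of N1, C5, N4 and C8 in which the amino nitrogen would move across in one sweep. The forecaster reasoned that no hydrogen would be transferred and that no ions would appear. A shift through so tight a cycle should, it thought, be unfavourable by geometry and by orbitals, and it expected the barrier to stand above those of six-centre processes.

What about the substituents? The forecaster thought that the two methyl groups would do next to nothing for the barrier. It reasoned that the lone pair on N1 would spread into the amidine unit, and that this would stiffen C5-N1 and make it costlier to break. From these thoughts the forecaster inferred its figure for the barrier.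

And where on the path would the saddle point lie? The forecaster argued that the strong bond of the new nitrile should roughly pay for what is given up, so that the transition state would be central. For the lengths, the forecaster assumed that all the changing bonds would be partial in the cycle. It expected C5-N1 to be the more stretched of the two breaking bonds, since it thought that N4 would pull away from C8 somewhat later than N1 leaves C5.

Now follow the atoms on the drawing yourself. N1 starts on C5 and ends on C8. The bond C8-N1 forms. The bond C8-N4 breaks, and C5-N1 breaks as well. What remains of C5 and N4 is the nitrile; what remains around C8 is the enamine with its methylene end untouched. The reacting atoms form a ring of four atoms at the transition state.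

How does the optimised saddle point look? You need a starting value for each breaking bond. The reactant shows a C8-N4 distance of 1.40 Å at the reactant end of the path, and at the saddle point you find a C8-N4 distance of 1.85 Å at the transition state. On this bond, the forecast of 1.90 Å for C8-N4 is 0.05 Å longer than the calculated value and counts as a hit. Turn to the other breaking bond. It begins with a C5-N1 distance of 1.37 Å at the reactant end of the path, and the calculation arrives at a C5-N1 distance of 1.51 Å at the transition state. The forecast of 1.95 Å for C5-N1 is 0.44 Å longer than the calculated value. The new bond completes the ring, with a C8-N1 distance of 1.67 Å.

Lengths are one measure; how far has each bond changed? A word on the bookkeeping: the charges are IAO charges and the bond orders are of Wiberg's kind, in the IAO basis, at B3LYP-D3(BJ)/def2-SVP. By that measure C8-N1 has covered 61% of the way to its product bond order at the transition state, and C8-N4 has covered 53% of the way to its product bond order. For the amidine bond, C5-N1 has covered 28% of the way to its product bond order. The forecast that C5-N1 would be the more stretched bond and would break ahead of C8-N4 does not hold. You can also ask for the whole set: on average the three forming and breaking bonds stand at 48% of their change in bond order. As to the place of the saddle point on the path, the blind forecast that the transition state would be central holds: the saddle point is central.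

Which motion carries the molecule over the top? The saddle point has a single imaginary frequency of 599i cm-1. In that vibration, of the stretching of the three forming and breaking bonds in the imaginary mode, C8-N4 makes up 48%, and of the stretching of the three forming and breaking bonds in the imaginary mode, C8-N1 makes up 44%.

That leaves the height of the climb. The convention comes in here: barriers are counted from the minimum at the reactant end of the path; unless something else is named they are given in electronic energy, in the gas phase, at M06-2X/def2-TZVP//B3LYP-D3(BJ)/def2-SVP. Between its two ends the path has a reaction energy in electronic energy between the minima at the two ends of the path at M06-2X/def2-TZVP//B3LYP-D3(BJ)/def2-SVP in the gas phase that comes to 7.8 kcal/mol. At the geometry level itself you get a barrier of 85.0 kcal/mol in electronic energy above the minimum at the reactant end of the path at B3LYP-D3(BJ)/def2-SVP in the gas phase. A second functional yields a barrier of 82.6 kcal/mol in electronic energy above the minimum at the reactant end of the path at ωB97M-V/def2-TZVP//B3LYP-D3(BJ)/def2-SVP in the gas phase. A third functional completes the set with a barrier of 84.1 kcal/mol in electronic energy above the minimum at the reactant end of the path at M06-2X/def2-TZVP//B3LYP-D3(BJ)/def2-SVP in the gas phase. Set side by side, the blind forecast of 48.0 kcal/mol for the barrier in electronic energy above the minimum at the reactant end of the path at M06-2X/def2-TZVP//B3LYP-D3(BJ)/def2-SVP in the gas phase lies 36.1 kcal/mol under the calculated value.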